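You start from the drawn structures, `C[N@+:4](c1ccc(F)cc1)([CH2:2][C:7]#[CH:9])[O-:8]>>C[N:4](c1ccc(F)cc1)[O:8][CH:9]=[C:7]=[CH2:2]`, and from the groups on the reacting atoms. The step drawn here, read from left to right, is a [2,3] shift of propargylamine N-oxides to O-allenyl hydroxylamines. What sits on N4 in the reactant? Four different groups: a methyl group, a fluorophenyl ring with its fluorine para to the nitrogen, the oxygen O8 and the methylene carbon C2. N4 carries a formal positive charge and O8 a formal negative charge, and O8 is bonded to N4 alone. What stands next to C2? That is C7, joined by a triple bond to C9, the terminal alkyne carbon with its one hydrogen. Which bonds change? The C9-O8 bond forms and the C2-N4 bond breaks. Along the carbon chain, C7-C2 rises to a double bond, and the triple bond C9-C7 becomes a double bond. And what is new in the product? O8 now bears N4 and C9, and neither O8 nor N4 has a formal charge. C9, C7 and C2 make up an allene with C7 at its centre, where C9 bears O8 and one hydrogen and C2 is a methylene end. Harmonic frequencies, geometries and energies all come from B3LYP-D3(BJ)/def2-SVP; an ideal gas, 1 atm, 298.15 K; both barriers are heights above the reactant at its lowest located minimum; throughout this class one molecule passes through the saddle point. To the electronic barrier are added the changes in zero-point energy and thermal enthalpy and the entropy term, which is minus the temperature times the change in entropy. A correction of -2.2 kcal/mol leads from this step's barrier of 12.9 kcal/mol in electronic energy to 10.7 kcal/mol in free energy. Taken alone the entropy term amounts to -0.5 kcal/mol; with one molecule, translation is kept and rotation nearly so, and what changes is vibration. Among 36 steps of this class the correction runs from -2.1 kcal/mol to -0.8 kcal/mol in four cases of five, with -1.8 kcal/mol as its median; the step told here lies under that range. Expect a further step's barrier in free energy to be its electronic barrier less 1.8 kcal/mol, with a margin of 1.0 kcal/mol, as in at least four of five counted steps of the class. For this step the median correction gives 11.1 kcal/mol, the computed barrier 10.7 kcal/mol: a gap of 0.4 kcal/mol, inside the margin; the margin is the longer of that range's two sides from the median, so a step beyond the end nearer the median can still lie inside it. B3LYP-D3(BJ)/def2-SVP puts this step's electronic barrier too low: on the same geometries ωB97M-V/def2-TZVP gives 23.1 kcal/mol.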